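How close can one get to this transition state and its barrier from the drawn structures alone?

Let us begin with what the forecaster could see, and what not. It had the structures in front of it and knew which bonds change. It had no number from the calculation at all.

Look at the same drawing yourself: `COC(=O)[N-:5][N+:2](C)=[CH2:8].C/[CH:9]=[CH:6]\CC#N>>COC(=O)[N:5]1[N:2](C)[CH2:8][C@@H:9](C)[C@H:6]1CC#N`.

The step drawn here, read from left to right, is a 1,3-dipolar cycloaddition of an azomethine imine to an alkene.

Partner A is `[CH2:8]=[N+:2](C)[N-:5]C(=O)OC`, which bears N2, N5 and C8, and partner B is `C/[CH:9]=[CH:6]\CC#N`, which bears C6 and C9.

Read the drawing atom by atom. N2 carries a methyl group and is doubly bonded to the methylene end C8. N2 is also joined to N5, which bears the ester group. In partner B the double bond runs between C9, which bears a methyl group, and C6, which bears a cyanomethyl group. Two bonds form, C8-C9 and N5-C6. C8-N2 drops to a single bond, and C9-C6 drops to a single bond. The product is a five-membered ring.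

Now follow the reasoning from these structures. The forecaster reasoned that the cyano group was one carbon removed from the double bond and that it could not conjugate with it. The forecaster concluded that partner B was an unactivated alkene. The forecaster thought of C8 as the electrophilic end of partner A. The forecaster argued that the ester group would make N5 less nucleophilic. From this it expected C8-C9 to be clearly shorter than N5-C6 at the transition state. Both distances should stay well beyond their final values. The forecaster judged the transition state to be central, neither early nor late. The missing activation of the alkene should push the barrier up. The two cis substituents should push it up as well, with the methyl group on C9 expected to add to the effect.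

Turn to the calculation. The optimised structure is a saddle point with a single imaginary frequency of 317i cm-1, and along the path the bonds change in one stage.

In this saddle point the forming carbon-carbon bond shows C8-C9 at 2.24 Å at the transition state.

The forecast of 2.18 Å for C8-C9 turned out 0.06 Å too short, which counts as a hit.

The forming nitrogen-carbon bond has N5-C6 at 2.29 Å.

The forecast of 2.42 Å for N5-C6 turned out 0.13 Å too long, which counts as a hit.

For scale, the finished ring has C8-C9 at 1.54 Å at the product end of the path and N5-C6 at 1.47 Å.

How far have the bonds come at the saddle point? For that question, the bond orders are of Wiberg's kind, in the IAO basis and the charges are IAO charges, at B3LYP-D3(BJ)/def2-SVP. The two new bonds stand at C8-C9 with a bond order of 0.33 at the transition state and N5-C6 with a bond order of 0.25. The two bonds drawn double in the partners stand at C8-N2 with a bond order of 1.41 and C9-C6 with a bond order of 1.56. On average the two forming bonds stand at 29% of their change in bond order.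

The blind forecast that the transition state would be central does not hold: this is an early transition state.

What does it cost to bend the partners into this geometry, and what comes back? Energies enter here, and the level is ωB97M-V/def2-TZVP//B3LYP-D3(BJ)/def2-SVP in the gas phase, the energies are given in electronic energy and a barrier is counted from the complex of the two partners, unless something else is named.

The electronic distortion energy of partner A at B3LYP-D3(BJ)/def2-SVP in the gas phase, 9.7 kcal/mol, is larger than that of partner B, 6.5 kcal/mol.

Against that cost stands an electronic interaction energy of -18.4 kcal/mol between the two distorted partners at the transition state at B3LYP-D3(BJ)/def2-SVP in the gas phase.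

Now the frontier orbitals of the two partners. Partner A has the HOMO of partner A at -6.0 eV at B3LYP-D3(BJ)/def2-SVP and the LUMO of partner A at -1.6 eV at B3LYP-D3(BJ)/def2-SVP. Partner B has the HOMO of partner B at -7.4 eV at B3LYP-D3(BJ)/def2-SVP and the LUMO of partner B at -0.2 eV at B3LYP-D3(BJ)/def2-SVP. Across the two partners, the gap from the HOMO of partner A to the LUMO of partner B at B3LYP-D3(BJ)/def2-SVP, 5.8 eV, and the gap from the HOMO of partner B to the LUMO of partner A at B3LYP-D3(BJ)/def2-SVP, 5.8 eV, are about the same.

Over the whole step, the calculation gives a reaction energy that comes to -45.9 kcal/mol in electronic energy between the minima at the two ends of the path at ωB97M-V/def2-TZVP//B3LYP-D3(BJ)/def2-SVP in the gas phase.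

Last comes the height of the climb, where the path has a barrier of 10.3 kcal/mol in electronic energy above the complex of the two partners at ωB97M-V/def2-TZVP//B3LYP-D3(BJ)/def2-SVP in the gas phase.

The blind forecast of 18.0 kcal/mol for the barrier in electronic energy above the complex of the two partners at ωB97M-V/def2-TZVP//B3LYP-D3(BJ)/def2-SVP in the gas phase turned out 7.7 kcal/mol too high.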